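Groups at the reacting atoms first, read straight off the drawing: `Fc1ccc([C:1]#[N+:8][O-:7])cc1.C[C:9]#[C:5]CO>>C[c:9]1[o:7][n:8][c:1](-c2ccc(F)cc2)[c:5]1CO`. As drawn, from left to right, this step is a 1,3-dipolar cycloaddition of a nitrile oxide to an alkyne.

On the left stand two molecules. The nitrile oxide has C1 bearing a benzene ring with a fluorine para to it, and C1 carries no hydrogen. C1 is triple-bonded to N8, and N8 is bonded to O7. The formal charges are plus on N8 and minus on O7.

The partner is a small alcohol built on an alkyne. C5 and C9 are the two alkyne carbons, joined by a triple bond. C9 carries a methyl group and C5 carries a hydroxymethyl group. Neither alkyne carbon has a hydrogen on it, and the two groups differ, giving the alkyne two distinct ends.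

On the right stands one molecule, with no formal charges drawn. It has a five-membered ring of three carbons, one nitrogen and one oxygen, running C1, N8, O7, C9, C5 and back to C1. N8 and O7 carry no substituent in that ring.

No drawn connection between two atoms is gone: N8-O7 is present on both sides, while C1-N8 and C5-C9 are triple bonds on the left and ring bonds on the right. Two bonds are new. C1-C5 joins the carbon bearing the fluorinated ring to the carbon bearing the hydroxymethyl group. O7-C9 joins the oxygen to the carbon bearing the methyl group.

Electronic energies in the gas phase are used throughout; one set of geometries, optimised at B3LYP-D3(BJ)/def2-SVP, serves both levels; a reaction energy is the difference between the separate, relaxed molecules of the two sides. From B3LYP/def2-SVP to B3LYP-D3(BJ)/def2-SVP this step's reaction energy goes from -75.0 kcal/mol to -83.2 kcal/mol: the reaction energy shifts by -8.2 kcal/mol. Within the class, over 231 counted steps, the same change of level shifts the reaction energy by -7.0 kcal/mol in the median, by -8.5 kcal/mol to -5.4 kcal/mol in eight of ten; this step, one of those counted, lies inside that span. With a further step of this class in hand, take 7.0 kcal/mol off its reaction energy at B3LYP/def2-SVP to estimate the one at B3LYP-D3(BJ)/def2-SVP; 1.6 kcal/mol is the margin, as far as that span reaches from the median; such a margin covers the move from one level to the other and says nothing of the error left at the second. For this step the rule yields -75.0 kcal/mol less 7.0 kcal/mol, that is -82.0 kcal/mol; the calculation at B3LYP-D3(BJ)/def2-SVP has -83.2 kcal/mol; the difference, 1.2 kcal/mol, is inside the margin.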